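`C[C@:3]1(c2ccc(Br)cc2)[CH:6]=[CH:7][O:8]1>>C/[C:3](c1ccc(Br)cc1)=[CH:6]/[CH:7]=[O:8]`

`C[C@@:3]1(C(F)F)[CH:6]=[CH:7][O:8]1>>C/[C:3](C(F)F)=[CH:6]/[CH:7]=[O:8]`

Read from left to right, both reactions drawn here are of one class: each is a four-electron ring opening of a 2H-oxete.

Same in both: a four-membered ring of three carbons and one oxygen, with one carbon-carbon double bond in it. The ring atoms run C3, C6, C7, O8, and O8 closes back onto C3. C3 is the saturated ring carbon and the stereocentre, and it carries a methyl group in both reactants. C6 and C7 each carry one hydrogen and share the ring double bond. The drawn change is shared as well. O8-C3 breaks, and no bond forms between atoms that were apart, so the ring is gone in each product. C6-C3 rises to a double bond, O8-C7 rises to a double bond, and C7-C6 drops to a single bond. The one group changed is the other substituent on C3, which places it directly on a reacting atom, the carbon whose bond to oxygen breaks. In the 4-bromophenyl member it is a benzene ring with bromine para to C3. In the difluoromethyl member it is a carbon bearing two fluorines and one hydrogen. Each product is an open-chain unsaturated aldehyde: C7 is the aldehyde carbon, C6 links it to C3, and C3 keeps its methyl and the varied group.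

Two barriers that lie 1.0 kcal/mol or less apart count as too close to call; all barriers here are electronic energies from one level, B3LYP-D3(BJ)/def2-SVP; a barrier means, for both members, the height above the reactant at its lowest located minimum; one set of geometries, from the gas phase, serves both media.

In the gas phase one finds a barrier of 21.4 kcal/mol for the 4-bromophenyl member and of 24.8 kcal/mol for the difluoromethyl member, a gap of 3.4 kcal/mol with the 4-bromophenyl member as the lower.

In a conductor-like polarizable continuum model of acetonitrile, the 4-bromophenyl member has a barrier of 19.2 kcal/mol and the difluoromethyl member one of 23.4 kcal/mol; the gap is 4.2 kcal/mol, and the lower barrier is the 4-bromophenyl member's.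

The change from the gas phase to the conductor-like model of acetonitrile moves the 4-bromophenyl member's barrier by -2.2 kcal/mol and the difluoromethyl member's by -1.4 kcal/mol; the difluoromethyl member's barrier less the 4-bromophenyl member's makes a gap of +3.4 kcal/mol before the change and of +4.2 kcal/mol after, a move of 0.8 kcal/mol.

With 368 pairs of 264 reactions of this class counted, 1.8 kcal/mol is the median size of a barrier's move and 0.4 kcal/mol that of a gap's; eight of ten gaps move by 0.9 kcal/mol or less; counted over the 296 pairs whose gap is called in the gas phase: the same order in the conductor-like model of acetonitrile in 287, the other order in none, too close to call in 9; this pair is among those counted.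

Should a further pair of this class come up, the gap in the gas phase stands for the gap in the conductor-like model of acetonitrile, give or take 0.9 kcal/mol in eight cases of ten; against a gap's 0.4 kcal/mol, a barrier's own median move is 1.8 kcal/mol: twice as much or more; what is counted is what the change of medium does to a pair's gap, not the error of the continuum model.

Worked on this pair: a move of 0.8 kcal/mol, within the allowance of 0.9 kcal/mol; and the order stands: the lower barrier is the 4-bromophenyl member's in the gas phase and in the conductor-like model of acetonitrile.

How often such an estimate holds was counted on some computed cases of the class; for further cases it may hold less often.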